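What happens to the atoms in this step, and what can I carry from it to the next step of its kind?

Start with what sits at the reacting atoms in the drawing: `Cl[C:1]#[N+:2][O-:9].O=C(c1ccco1)[CH:7]=[CH2:4]>>O=C(c1ccco1)[C@@H:7]1[O:9][N:2]=[C:1](Cl)[CH2:4]1`. The step drawn here, read from left to right, is a 1,3-dipolar cycloaddition of a nitrile oxide to an alkene.

On the left, the nitrile oxide is `Cl[C:1]#[N+:2][O-:9]`: a chlorine atom sits on C1, C1 is triple-bonded to N2, and N2 carries O9, with a formal positive charge on N2 and a formal negative charge on O9. The alkene is `O=C(c1ccco1)[CH:7]=[CH2:4]`: C4 is a methylene end, doubly bonded to C7, and C7 carries one hydrogen and a ketone carbonyl group, whose carbon is joined to a furan ring at the ring carbon next to the furan oxygen. On the right stands the neutral product `O=C(c1ccco1)[C@@H:7]1[O:9][N:2]=[C:1](Cl)[CH2:4]1`, with a five-membered ring of C1, N2, O9, C7 and C4. Two bonds are new: C1-C4 forms, linking the chlorine-bearing carbon to the methylene carbon, and O9-C7 forms, linking the oxygen to the carbon with the carbonyl group. C4-C7 drops to a single bond, and C1-N2, triple on the left, is double on the right. The drawing shows no bond gone outright. C7 is a stereocentre as drawn, with its hydrogen, the carbonyl group, O9 and C4 around it.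

Each reaction energy is taken between the separate, relaxed molecules of the two sides; both levels are run on one set of geometries, from B3LYP-D3(BJ)/def2-SVP; the energies are electronic, in the gas phase. At B3LYP/def2-SVP this step's reaction energy is -45.9 kcal/mol; at B3LYP-D3(BJ)/def2-SVP it is -51.4 kcal/mol; that is a shift of -5.5 kcal/mol. In this class, with 1,539 steps counted, the same change of level shifts the reaction energy by -7.3 kcal/mol in the median, by -8.8 kcal/mol to -5.9 kcal/mol in eight of ten; this step is among those counted and lies over that span. On a further step of the class, the reaction energy at B3LYP-D3(BJ)/def2-SVP is estimated as the one at B3LYP/def2-SVP less 7.3 kcal/mol, with a margin of 1.5 kcal/mol, as far as that span reaches from the median; the margin is on the shift between the two levels alone, not on how accurate either level is. Applied to this step, the rule turns -45.9 kcal/mol into -53.2 kcal/mol (less 7.3 kcal/mol), where B3LYP-D3(BJ)/def2-SVP gives -51.4 kcal/mol, 1.8 kcal/mol away, outside the margin. This step's reaction energy is better taken from ωB97M-V/def2-TZVP, which on the same geometries gives -58.9 kcal/mol.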